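Study notes on one step, with the reaction as drawn: `C[Se:2]c1ccccc1Cl.C[C:6](=[O:3])[O:1][OH:5]>>C[Se@:2](c1ccccc1Cl)=[O:5].C[C:6]([OH:3])=[O:1]`.

At first sight the forecaster thought of selenium as a soft and strongly nucleophilic centre. Its lone pair would attack the outer peroxide oxygen O5. As drawn, from left to right, this step is an oxidation of a selenide to the selenoxide by a peracid. Partner A is `C[Se:2]c1ccccc1Cl`, which bears Se2, and partner B is `C[C:6](=[O:3])[O:1][OH:5]`, which bears O1, O3, O5, C6 and H5.

Reading the drawing: Se2 carries a methyl group and a benzene ring, and that ring has a chlorine ortho to selenium. In partner B, C6 carries a methyl group, the doubly bonded O3 and the singly bonded O1, and O1 is joined to O5, which carries H5. Se2-O5 forms and O5-O1 breaks. O5-H5 breaks and H5-O3 forms, so H5 moves from O5 to O3. C6-O3 drops to a single bond, and O1-C6 rises to a double bond.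

The forecaster reasoned that the methyl group on selenium should add electron density. It reasoned that the ortho chlorine would withdraw some density and would retard the attack only mildly. The forecaster judged that the acetyl group should make O5 a good electrophile and the departing fragment a good leaving group. The forecaster argued that a very nucleophilic donor and a strongly exothermic oxygen transfer should keep the barrier down. It concluded that the transition state should lie early along the path. The forecaster expected the proton transfer to trail the heavy-atom motion. It pictured H5 as still essentially bonded to O5 and only slightly stretched from its normal length. It pictured the contact from H5 to O3 as close yet still short of a covalent bond.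

Now the calculation. Energies are given in electronic energy at ωB97M-V/def2-TZVP//B3LYP-D3(BJ)/def2-SVP in the gas phase, unless something else is named, and a barrier is counted from the complex of the two partners. The path runs in one stage, through a saddle point with a single imaginary frequency of 289i cm-1. O5-O1 makes up 52% of the stretching of the four forming and breaking bonds in the imaginary mode, and Se2-O5 makes up 45% of the stretching of the four forming and breaking bonds in the imaginary mode. Over the full step the calculation has a reaction energy of -35.6 kcal/mol in electronic energy between the minima at the two ends of the path at ωB97M-V/def2-TZVP//B3LYP-D3(BJ)/def2-SVP in the gas phase. The saddle point stands at a barrier of 22.9 kcal/mol in electronic energy above the complex of the two partners at ωB97M-V/def2-TZVP//B3LYP-D3(BJ)/def2-SVP in the gas phase. The blind forecast of 10.0 kcal/mol for the barrier in electronic energy above the complex of the two partners at ωB97M-V/def2-TZVP//B3LYP-D3(BJ)/def2-SVP in the gas phase came out 12.9 kcal/mol too low.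

Now the proton. Start with the bond that H5 leaves. The path opens with O5-H5 measuring 0.99 Å at the reactant end of the path, then the saddle point has O5-H5 measuring 1.01 Å at the transition state. The forecast of 1.04 Å for O5-H5 came out 0.03 Å too long, which counts as a hit. On the receiving side, the optimised structure has H5-O3 measuring 1.68 Å. The forecast of 1.55 Å for H5-O3 came out 0.13 Å too short. The path closes with H5-O3 measuring 1.02 Å at the product end of the path.

The heavy atoms come next. The peroxide link shows O5-O1 measuring 1.43 Å at the reactant end of the path, then O5-O1 measuring 1.83 Å at the transition state. The new link to selenium shows Se2-O5 measuring 2.22 Å, then Se2-O5 measuring 1.68 Å at the product end of the path.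

On the frontier orbitals, the gap from the HOMO of partner A to the LUMO of partner B at B3LYP-D3(BJ)/def2-SVP, 5.3 eV, is smaller than the gap from the HOMO of partner B to the LUMO of partner A at B3LYP-D3(BJ)/def2-SVP, 7.2 eV. Bond orders are Wiberg bond orders in the IAO basis and charges are IAO charges, at B3LYP-D3(BJ)/def2-SVP. Partner A has given up 0.44 e of charge at the transition state, and partner B has taken up 0.44 e of charge at the transition state. Se2 carries 0.24 e on Se2 at the reactant end of the path, then 0.56 e on Se2 at the transition state. O5 carries -0.34 e on O5 at the reactant end of the path, then -0.47 e on O5 at the transition state.

In bond orders, the bond order of H5-O3 at the transition state, 0.13, is smaller than that of Se2-O5, 0.43, and the bond order of O5-O1 at the transition state, 0.51, is smaller than that of O5-H5, 0.73. O5-O1 stands at 48% of its change in bond order at the transition state, and Se2-O5 stands at 38% of its change in bond order. H5-O3 stands at 11% of its change in bond order, and O5-H5 stands at 8% of its change in bond order. The four forming and breaking bonds have made 26% of their change in bond order on average. The blind forecast that the transition state would be early holds: the saddle point is early.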